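Which bonds change in this reaction, `CC(=O)[N-:8][N+:5](C)=[CH2:9].C=CC[CH:4]=[CH2:1]>>C=CC[C@H:4]1[N:8](C(C)=O)[N:5](C)[CH2:9][CH2:1]1`, and how high is its barrier?

Let us start with the bonds. C9-C1 forms and N8-C4 forms: those are the two new bonds. C9-N5 drops to a single bond, and C1-C4 drops to a single bond. Nothing is broken outright.

Now take the two molecules in turn. The one on the left, `CC(=O)[N-:8][N+:5](C)=[CH2:9]`, is an azomethine imine. N8 carries an acetyl group and a formal negative charge. N5 carries a methyl group and a formal positive charge, and its double bond runs to C9, a methylene carbon. The atoms N8, N5 and C9 make a chain of three, and its two ends, N8 and C9, are the atoms that take up new bonds.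

The other molecule is the diene `C=CC[CH:4]=[CH2:1]`. It has two carbon-carbon double bonds, kept apart by a methylene group. One of them reacts: the one between C1, a terminal methylene, and C4, the inner carbon. The other double bond stays as drawn.

The ends of the chain meet the ends of that double bond: C9 joins C1 and N8 joins C4, in the same step. The transition state of this step is endo.

The product, `C=CC[C@@H:4]1[CH2:1][CH2:9][N:5](C)[N:8]1C(C)=O`, has a five-membered ring of three carbons and two nitrogens. Going round it, one meets C4, N8, N5, C9 and C1, and then C4 again. The nitrogen-nitrogen bond stays in place inside this ring. Both nitrogens are neutral as drawn, N8 keeps its acetyl group and N5 keeps its methyl group. C4 now bears a hydrogen and an allyl group, the remainder of the diene, and it is a stereocentre.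

Each number in a solvent rests on single points at the gas-phase geometries, in electronic energy at B3LYP-D3(BJ)/def2-SVP, and is set against the gas phase; the barrier is counted from the complex of the two partners; up to 0.5 kcal/mol counts as about the same. For this step the calculation finds a barrier of 13.0 kcal/mol in the gas phase. With the conductor-like model, acetonitrile lowers the barrier by 0.1 kcal/mol; toluene lowers it by 0.1 kcal/mol: both count as about the same as in the gas phase. With SMD, acetonitrile lowers the barrier by 0.7 kcal/mol; toluene lowers it by 0.8 kcal/mol. For toluene SMD leaves the barrier 0.7 kcal/mol below the conductor-like model's, the larger of the two gaps between the models. Charges are IAO charges. The labelled atoms are the nitrogens N8 and N5, the methylene carbon C9 and the alkene carbons C4 and C1, and at them C9-C1 forms, N8-C4 forms, C9-N5 drops to a single bond and C1-C4 drops to a single bond. Signs aside, the labelled atoms bear 0.19 e less charge at the transition state than at the reactant end of the path. Take 100 steps computed alike whose labelled atoms bear over 0.10 e less charge, signs aside, at the transition state: acetonitrile in the conductor-like model lowers the barrier in 31 of them, leaves it about the same in 37 and raises it in 32; this step is among the 37 with about the same barrier; in SMD acetonitrile lowers this step's barrier.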